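The ring of atoms in which the bonds change at the transition state has five members, and the labels in the reaction as drawn mark them: `C/[N:6]=[N+:5](\C)[N-:8]C(=O)C(F)(F)F.c1coc([C:7]#[CH:3])c1>>C[N:6]1[N:5](C)[N:8](C(=O)C(F)(F)F)[CH:3]=[C:7]1c1ccco1`. Three of the five are nitrogens in a row. N6 carries a methyl group and a double bond to N5. N5 carries the second methyl group and a formal positive charge. N8 carries a formal negative charge and the trifluoroacetyl group, whose carbonyl carbon is bonded straight to it. The other two atoms are the carbons of the triple bond in the partner: C7 is bonded to the furan ring at the carbon next to the ring oxygen, and C3 is the terminal carbon with its one hydrogen.

Which atom goes to which? The product answers that as drawn. N6 is bonded to C7, the carbon bearing the furan ring, and N8 is bonded to C3, the carbon bearing the hydrogen. So two bonds form, N6-C7 and N8-C3, in the same step. N6-N5 drops to a single bond, and C7-C3 drops to a double bond. The formal charges on N5 and N8 are gone from the drawn product, and each of the three nitrogens carries three single bonds. The product as drawn is a five-membered ring of three nitrogens and two carbons, with one double bond, between C3 and C7. The furan ring stays on C7, and the methyl groups stay on N6 and N5. None of the furan atoms carries a label. How high is the barrier to this closure?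

Each number in a solvent rests on single points at the gas-phase geometries, in electronic energy at B3LYP-D3(BJ)/def2-SVP, and is set against the gas phase; the barrier is counted from the complex of the two partners; up to 0.5 kcal/mol counts as about the same. For the closure of this ring, the calculation finds a barrier of 16.0 kcal/mol in the gas phase. In the conductor-like model acetonitrile raises the barrier by 0.9 kcal/mol and toluene raises it by 0.4 kcal/mol: the second counts as about the same as in the gas phase. The trifluoroacetyl group stands on N8 in reactant and product alike. In SMD acetonitrile raises the barrier by 0.1 kcal/mol and toluene lowers it by 0.6 kcal/mol: the first counts as about the same as in the gas phase. For toluene SMD leaves the barrier 1.0 kcal/mol below the conductor-like model's, the larger of the two gaps between the models. By charge is meant the IAO charge. The labelled atoms are N6, N5 and N8 of the nitrogen chain and C7 and C3 of the triple bond; N6-C7 and N8-C3 form, N6-N5 drops to a single bond, C7-C3 drops to a double bond, and N5-N8 is drawn single on both sides. At the transition state the labelled atoms bear 0.29 e less charge, signs aside, than at the reactant end of the path. Of every 100 steps computed alike whose labelled atoms bear over 0.10 e less charge, signs aside, at the transition state, acetonitrile in the conductor-like model lowers the barrier in 31, leaves it about the same in 35 and raises it in 34: this step is one of the 34 with the higher barrier; in SMD acetonitrile leaves this step's barrier about the same.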